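`N#C[C:9]#[N+:6][O-:4].O=C1CC[CH:3]=[C:5]1Br`

Every member starts from the same dipole, `N#C[C:9]#[N+:6][O-:4]`, in which C9 carries a cyano group and is joined to N6, with O4 on N6. The other reactant is a ring of five carbons with a ketone carbonyl, and the carbonyl carbon is bonded to C5 of the double bond C5-C3. C3 carries a hydrogen and a ring methylene. C5 carries the group that varies.

Which bonds change? In `N#C[C:9]#[N+:6][O-:4].O=C1CC[CH:3]=[C:5]1Br>>N#C[C:9]1=[N:6][O:4][C@@H:3]2CCC(=O)[C@:5]12Br`, as in the other four reactions, C9-C5 forms and O4-C3 forms, and the reacting atoms make a ring of five atoms at the transition state. C5-C3 drops to a single bond, and C9-N6 drops from a triple to a double bond.

What differs, and where? The varied group sits directly on a reacting atom, C5. In the bromo member, `O=C1CC[CH:3]=[C:5]1Br`, C5 bears a bromine, and in the methoxy member, `CO[C:5]1=[CH:3]CCC1=O`, it bears an oxygen. In the methoxycarbonyl member, `COC(=O)[C:5]1=[CH:3]CCC1=O`, the cyano member, `N#C[C:5]1=[CH:3]CCC1=O`, and the methyl member, `C[C:5]1=[CH:3]CCC1=O`, it bears a carbon. Carbon is thus the atom bonded to C5 in three members, and a different atom stands there in each of the other two.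

What order of barriers might the structures suggest? The forecaster reasoned that donation from the dipole into the empty orbital of the enone would govern the reaction. It reasoned that a group pulling density out of the alkene should lower the barrier, and that a group pushing density in should raise it. The forecaster expected that the cyano member would have the lowest barrier, and that the methoxycarbonyl member would come next. The forecaster judged that the bromo member would stand in the middle, and that the methyl member would come fourth. The forecaster expected that the methoxy member would have the highest barrier, since its group should push density toward C3.

How high are the barriers? Energies are given in electronic energy at ωB97M-V/def2-TZVP//B3LYP-D3(BJ)/def2-SVP in the gas phase, unless something else is named, and a barrier is counted from the separated molecules. The blind forecast that the barriers would rise in the order the cyano member, the methoxycarbonyl member, the bromo member, the methyl member and the methoxy member does not hold: in rising order of the barrier in electronic energy above the separated molecules at ωB97M-V/def2-TZVP//B3LYP-D3(BJ)/def2-SVP in the gas phase: the methoxycarbonyl member, 11.9 kcal/mol; the methyl member, 14.0 kcal/mol, and the cyano member, 14.8 kcal/mol, and the bromo member, 15.0 kcal/mol, about the same; the methoxy member, 16.5 kcal/mol. Across the series the calculation finds a range of 4.6 kcal/mol between the lowest and the highest value of the barrier in electronic energy above the separated molecules at ωB97M-V/def2-TZVP//B3LYP-D3(BJ)/def2-SVP in the gas phase in the series.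

Now the reaction energies. In rising order of the reaction energy in electronic energy between the separate, relaxed molecules of the two sides at ωB97M-V/def2-TZVP//B3LYP-D3(BJ)/def2-SVP in the gas phase: the methoxycarbonyl member, -47.5 kcal/mol, and the methyl member, -46.9 kcal/mol, about the same; the bromo member, -44.9 kcal/mol; the methoxy member, -42.0 kcal/mol; the cyano member, -40.4 kcal/mol. Does the reaction energy go along with the barrier here?

Among the five members, in five of the six pairs that differ in both, the lower barrier in electronic energy above the separated molecules at ωB97M-V/def2-TZVP//B3LYP-D3(BJ)/def2-SVP in the gas phase goes with the lower reaction energy between the separate, relaxed molecules of the two sides, in the other one with the higher; in one further pair the barrier differs though the reaction energy does not.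

Next come the lengths of the two new bonds at the transition state. In rising order of the length of C9-C5 at the transition state: the bromo member, 2.21 Å, and the cyano member, 2.23 Å, and the methyl member, 2.23 Å, and the methoxycarbonyl member, 2.24 Å, about the same; the methoxy member, 2.30 Å. For the other new bond, the optimised structures have O4-C3 at 2.23 Å at the transition state of the bromo member, O4-C3 at 2.18 Å at the transition state of the methoxy member and O4-C3 at 2.21 Å at the transition state of the methoxycarbonyl member. The remaining two have O4-C3 at 2.15 Å at the transition state of the cyano member and O4-C3 at 2.30 Å at the transition state of the methyl member. Does the O4-C3 distance at the transition state go along with the barrier?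

Among the five members, in three of the four pairs that differ in both, the lower barrier in electronic energy above the separated molecules at ωB97M-V/def2-TZVP//B3LYP-D3(BJ)/def2-SVP in the gas phase goes with the longer O4-C3 distance at the transition state, in the other one with the shorter; in three further pairs the barrier differs though that distance does not.

Bond orders are Wiberg bond orders in the IAO basis, at B3LYP-D3(BJ)/def2-SVP. How far have the two bonds come? The transition state is early in all five members. On average the two forming bonds stand at 30% of their change in bond order at the transition state of the cyano member, and on average the two forming bonds stand at 26% of their change in bond order at the transition state of the methyl member. For the other three, on average the two forming bonds stand at 28% of their change in bond order at the transition state of the bromo member; on average the two forming bonds stand at 28% of their change in bond order at the transition state of the methoxy member; on average the two forming bonds stand at 28% of their change in bond order at the transition state of the methoxycarbonyl member. C9-C5 and O4-C3 are about equally far along at the transition state of the bromo member, and O4-C3 and C9-C5 are about equally far along at the transition state of the methoxy member. O4-C3 and C9-C5 are about equally far along at the transition state of the methoxycarbonyl member, and at the transition state of the cyano member, O4-C3 and C9-C5 are about equally far along.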